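The bonds to be made and broken are read from `[H]/N=[C:2](\C)[O:9]/[C:3](C)=[CH:6]/N>>[H]/N=[C:2](\C)[CH:6](N)[C:3](C)=[O:9]`: C2-C6 forms and C2-O9 breaks. The steps of one class all share one pattern of changing bonds between the same elements; in this step a carbon-carbon bond forms, a carbon-oxygen bond breaks, a carbon-oxygen single bond becomes a double bond and a carbon-carbon double bond becomes a single bond; the members are steps that start from one molecule, taken from a public data set and computed anew. The sorting looks at the changing bonds and at which of them share an atom, at nothing beyond in the molecule; the members hold up to 10 non-hydrogen atoms. The reactant is an open chain in which O9 joins two unsaturated carbons by single bonds. On one side stands C2, which carries a methyl group and a double bond to an imine nitrogen, and that nitrogen bears one hydrogen. On the other side stands C3, which carries a second methyl group and a double bond to C6. C6 carries one hydrogen and an amino group. C2 and C6 share no bond in the reactant: they are the two ends of the chain of reacting atoms C2, O9, C3 and C6. The new bond joins these two ends, and at the saddle point the four reacting atoms form a ring. As C2-O9 breaks, C3-O9 rises to a double bond and C3-C6 drops to a single bond. The product is a ketone with its carbonyl group at C3, and O9 now bears C3 alone. C6 is now a saturated carbon bearing C2, C3, the amino group and one hydrogen, and C2 bears C6 in place of O9. Measured from the minimum at the reactant end of the path, the two barriers share one level, B3LYP-D3(BJ)/def2-SVP, which also gave geometries and harmonic frequencies; the gas counts as ideal, 1 atm, 298.15 K; in this class one molecule passes through the saddle point. To reach a free energy of activation the electronic barrier is corrected for zero-point energy, for thermal enthalpy and, through minus the temperature times its change, for entropy. -2.0 kcal/mol: that is the correction of this step, whose barrier is 55.2 kcal/mol in electronic energy and 53.2 kcal/mol in free energy. 79 steps of the class are counted: their median correction is -1.8 kcal/mol, and four of five run from -3.5 kcal/mol to -0.3 kcal/mol; this step's correction lies inside that range. On a further step of the class take 1.8 kcal/mol off the electronic barrier and keep a margin of 1.7 kcal/mol: that held in at least four of five counted steps. Here: 55.2 kcal/mol less 1.8 kcal/mol leaves 53.4 kcal/mol, against 53.2 kcal/mol computed: 0.2 kcal/mol apart, inside the margin.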